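`O=C[C@@H:6]1[CH2:9][C:7](c2ccccc2)=[N:5]1`

One ring bond has to go and no new link between atoms has to be made: C9-C6 breaks. The other three changes are changes of bond order among the same atoms. C9-C7 rises to a double bond, N5-C6 rises to a double bond, and C7-N5 drops to a single bond.

The reactant, `O=C[C@@H]1CC(c2ccccc2)=N1`, is a four-membered ring of one nitrogen and three carbons, and it holds one carbon-nitrogen double bond. In its labelled form, `O=C[C@@H:6]1[CH2:9][C:7](c2ccccc2)=[N:5]1`, N5 is doubly bonded to C7 and singly bonded to C6, while the methylene carbon C9 links C7 and C6. C6 carries a formyl group and one hydrogen, and it is the one stereogenic centre of the molecule as drawn. C7 carries a phenyl group. C9 carries two hydrogens and no other group, and N5 carries no substituent.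

The product, `C=C(/N=C\C=O)c1ccccc1`, labelled `O=C/[CH:6]=[N:5]\[C:7](c1ccccc1)=[CH2:9]`, is an isomer of the reactant, and its four-membered ring is gone. Its open chain runs from C6 through N5 and C7 to C9, with a double bond at each end of the chain and N5 and C7 joined by a single bond in the middle. The formyl group stays on C6, which keeps its one hydrogen and is no longer stereogenic. The phenyl group stays on C7, which now stands between N5 and a terminal methylene group, C9. Across the double bond at C6, the formyl group and C7 are drawn on the same side. The formyl group and the phenyl ring keep all their own bonds as drawn. In the transition state of this opening, the formyl group's carbonyl is s-cis to the forming N5-C6 double bond.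

As drawn, this reaction is a four-electron ring opening of a 1-azetine; a card of that class is counted over 35 such reactions that we have computed ourselves, each with a path that joins its two ends; all of them are computed here along the path that forms the new stereogenic double bond in the (Z) form, start from a 2-methoxy-1-azetine with a group at position 4, a 2-phenyl-1-azetine with a group at position 4, a 4-methyl-1-azetine with a group at position 2 or a 1-azetine with a group at position 3, and have 11 to 15 non-hydrogen atoms in all. Energies are electronic energies at ωB97M-V/def2-TZVP//B3LYP-D3(BJ)/def2-SVP in the gas phase; a barrier counts from the minimum at the reactant end of the path. The card's median barrier is 41.9 kcal/mol, and eight of ten of its barriers lie between 37.4 kcal/mol and 43.8 kcal/mol. As an estimate for a member left out, the median of the others has a mean absolute error of 1.8 kcal/mol; for 69% of the members it lies within two kcal/mol. Left out in its turn, this reaction is given 42.0 kcal/mol. Its calculated barrier is 36.0 kcal/mol. Against the card's middle eight tenths this barrier lies under the span's lower end. The estimate is 6.0 kcal/mol too high; this miss is larger than the card's mean error, 1.8 kcal/mol. At the saddle point, for C9-C6 the card's middle eight tenths run from 2.15 Å to 2.23 Å, the card's estimate is 2.16 Å, the calculated length 2.15 Å. Judged by how far the bond changes have come, the transition state is central.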